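`C[C:9]1=[C:6](F)[N:8](C)[C:4](=[O:2])[C:1]1=O`

The bonds to be made and broken here run between the labelled atoms N8, C4, C1, C6, C9 and O2 of this reaction: `C[C:9]1=[C:6](F)[N:8](C)[C:4](=[O:2])[C:1]1=O>>C[C:9](/[C:6](F)=[N:8]/C)=[C:1]=O.[C-:4]#[O+:2]`. The step drawn here, read from left to right, is a loss of carbon monoxide from a pyrrole-2,3-dione to an imidoylketene.

The reactant, `C[C:9]1=[C:6](F)[N:8](C)[C:4](=[O:2])[C:1]1=O`, is a five-membered ring built from C1, C9, C6, N8 and C4. C4 and C1 are bonded to each other, and each is a carbonyl carbon: C4 carries O2, and C1 carries an unlabelled oxygen. N8 carries a methyl group and is bonded to C4 on one side and to C6 on the other. C6 carries a fluorine and is joined by a double bond to C9, which carries the second methyl group and is bonded to C1.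

Two bonds break, N8-C4 and C4-C1, and both of them are bonds to the same carbon, C4. C4 leaves the ring with O2 still on it, as carbon monoxide, `[C-:4]#[O+:2]`. C4-O2 rises to a triple bond, and as drawn this small molecule has a formal negative charge on C4 and a formal positive charge on O2. No bond forms between atoms that were apart in the reactant. The remaining ring atoms stay bonded as an open chain, `C/[N:8]=[C:6](\F)[C:9](C)=[C:1]=O`: N8-C6 rises to a double bond, C9-C6 drops to a single bond, and C1-C9 rises to a double bond. C1 now bears two double bonds, one to C9 and one to its oxygen, while C6 bears the fluorine and the double bond to N8.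

Counted from the reactant at its lowest located minimum: electronic energies, gas phase, geometries from B3LYP-D3(BJ)/def2-SVP throughout. 38.6 kcal/mol at M06-2X/def2-TZVP, 38.7 kcal/mol at ωB97M-V/def2-TZVP: this step's barrier moves by +0.1 kcal/mol between the two. Of its class 176 steps are computed alike: for them that move has a median of +0.1 kcal/mol, and eight of ten lie between -0.3 kcal/mol and +0.5 kcal/mol: this step lies inside that span. The class's median move, +0.1 kcal/mol, is small: what counts on a next step of this class computed alike is the allowance: the barrier at M06-2X/def2-TZVP with the median added came within 0.4 kcal/mol of the barrier at ωB97M-V/def2-TZVP in eight of ten or more of these steps. On this step itself 38.6 kcal/mol with the median added gives 38.7 kcal/mol, 0.0 kcal/mol from the 38.7 kcal/mol at ωB97M-V/def2-TZVP: within that allowance; taken as it is, the barrier at M06-2X/def2-TZVP misses that at ωB97M-V/def2-TZVP by 0.1 kcal/mol; this step is one of the 176 steps counted.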